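Two bonds have to be broken and three made double in `O=[C:2]1[CH2:9][CH:4]=[CH:8][C@@H:7](c2ccccn2)[O:3]1>>O=[C:2]=[O:3].c1ccc(/[CH:7]=[CH:8]\[CH:4]=[CH2:9])nc1`: which ones, by their labels? As drawn, from left to right, this step is a retro-hetero-Diels-Alder loss of carbon dioxide from a 3,6-dihydro-2-pyranone to a diene.

Start with the reactant, `O=[C:2]1[CH2:9][CH:4]=[CH:8][C@@H:7](c2ccccn2)[O:3]1`. Read it round the ring: C2, C9, C4, C8, C7, O3 and back to C2, six atoms. C2 is the carbonyl carbon of a cyclic ester; it carries the oxygen outside the ring and is bonded to the ring oxygen O3 on one side and to the methylene carbon C9 on the other. C9 bears two hydrogens and links C2 to C4. C4 and C8 bear one hydrogen each and share the one carbon-carbon double bond of the ring. C7 is the stereocentre: it bears one hydrogen and a pyridine ring, attached through the carbon next to the ring nitrogen, and it closes the ring through O3.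

What has to go? C9-C2 breaks and C7-O3 breaks, so the ring opens at two places and C2 departs with both its oxygens. What does that unit become? O3-C2 rises to a double bond, and C2 now bears two doubly bonded oxygens: carbon dioxide, `O=C=O`.

What remains is a chain of four carbons, C7, C8, C4 and C9, which is `[CH2:9]=[CH:4]/[CH:8]=[CH:7]\c1ccccn1`. C9-C4 rises to a double bond, and C9 is now a methylene end. C8-C7 rises to a double bond, and C7, with its hydrogen and its pyridine ring, is a stereocentre no more. C4-C8 drops to a single bond, and it now links the two double bonds of the diene. As drawn, the pyridine ring and C4 stand on the same side of the C8-C7 double bond.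

Both barriers count from the reactant at its lowest located minimum, at B3LYP-D3(BJ)/def2-SVP, with geometries and harmonic frequencies of that level, as an ideal gas at 298.15 K and 1 atm; in this class one molecule passes through the saddle point. The Gibbs free energy of activation is the electronic barrier plus the changes in zero-point energy and thermal enthalpy, plus the entropy term, which is minus the temperature times the change in entropy. This reaction's barrier: 40.1 kcal/mol in electronic energy, 38.4 kcal/mol in free energy; the correction is -1.7 kcal/mol. Four in five of 491 counted reactions of the class show a correction from -2.9 kcal/mol to -1.4 kcal/mol, median -2.2 kcal/mol; here it lies inside that range. For a further reaction of the class: its electronic barrier less 2.2 kcal/mol, margin 0.8 kcal/mol: enough in at least four of five counted reactions. 40.1 kcal/mol less 2.2 kcal/mol leaves 37.9 kcal/mol; computed: 38.4 kcal/mol; the gap, 0.5 kcal/mol, lies inside the margin. This step's electronic barrier is better taken from ωB97M-V/def2-TZVP, which on the same geometries gives 48.7 kcal/mol.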